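How does the step `CC[S@:4](=O)[O:5][CH2:8][C:2]#[C:9]COC(C)=O>>CC[S:4](=O)(=[O:5])[C:9](COC(C)=O)=[C:2]=[CH2:8]` run, bond by bond?

Start with the bonds that have to be made and broken: C9-S4 forms and C8-O5 breaks. Now read the labels on the left side. S4 carries an ethyl group, a doubly bonded oxygen and O5. O5 is tied to the methylene carbon C8, C8 stands on C2, and C2 is triply bonded to C9, which bears a methylene group with the ester on it. On the right side S4 sits directly on C9 and keeps its ethyl group. O5-S4 rises to a double bond, C2-C8 rises to a double bond, and C9-C2 ends as a double bond, which leaves C9, C2 and C8 as a chain of two double bonds.

As drawn, from left to right, this step is a [2,3] rearrangement of a propargyl sulfinate to an allenyl sulfone.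

At the transition state the reacting atoms form a ring of five atoms, running through S4, O5, C8, C2 and C9. That ring raises the questions to work through. Does S4 reach C9 while O5 is still held by C8? Which of the two bonds has come further? Where on the path does the transition state lie?

Take the geometry to begin with. The optimised transition state, with a single imaginary frequency of 286i cm-1, has 1.88 Å for C9-S4 and 1.68 Å for C8-O5 at the transition state. Hold each of those against its own end of the path: the product has a C9-S4 distance of 1.82 Å at the product end of the path, and the reactant has a C8-O5 distance of 1.43 Å at the reactant end of the path.

To say how far each bond has come we need a yardstick, and here by bond order is meant the Wiberg bond order in the IAO basis, by charge the IAO charge, at B3LYP-D3(BJ)/def2-SVP. The transition state carries a bond order of 0.69 for C9-S4 at the transition state and a bond order of 0.61 for C8-O5. As progress, C9-S4 stands at 96% of its change in bond order, while C8-O5 stands at 35% of its change in bond order. That settles the question of the two bonds: at the transition state, C9-S4 is further along than C8-O5. For the place on the path, on average the two forming and breaking bonds stand at 66% of their change in bond order at the transition state, and this is a late transition state.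

What is moving at that point? Look at the imaginary mode: of the stretching of the two forming and breaking bonds in the imaginary mode, C8-O5 makes up 100%.

What happens to the charge on the atoms that meet? The calculation sets S4 with a charge of 1.22 e at the reactant end of the path beside S4 with a charge of 1.72 e at the transition state. For the other partner of the new bond it has C9 with a charge of -0.05 e at the reactant end of the path and C9 with a charge of -0.26 e at the transition state.

Now, how high is the pass? For the energies, the level is ωB97M-V/def2-TZVP//B3LYP-D3(BJ)/def2-SVP in the gas phase, the energies are given in electronic energy and a barrier is counted from the reactant at its lowest located minimum, unless something else is named. The step has to cross a 23.4 kcal/mol barrier in electronic energy above the reactant at its lowest located minimum at ωB97M-V/def2-TZVP//B3LYP-D3(BJ)/def2-SVP in the gas phase.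

Does a polar medium change that height? As one computed case, at B3LYP-D3(BJ)/def2-SVP, in electronic energy, the SMD (solvation model based on density) continuum model of acetonitrile in place of the gas phase lowers the barrier, counted from the reactant at its lowest located minimum, by 2.6 kcal/mol.

And where does the step end? The path finishes with a reaction energy of -13.3 kcal/mol in electronic energy between the reactant and the product, each at its lowest located minimum at ωB97M-V/def2-TZVP//B3LYP-D3(BJ)/def2-SVP in the gas phase.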